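`C/[N:3]=[N+:6](\C)[N-:1]C(=O)C(F)(F)F.C1CC1[CH:9]=[CH2:7]`

Both reactions start from the same dipole, `C/[N:3]=[N+:6](\C)[N-:1]C(=O)C(F)(F)F`, in which N1 carries the trifluoroacetyl group while N3 and N6 each carry a methyl group. The partner is a terminal alkene with a methylene end, C7, and a substituted carbon, C9. In `[CH2:7]=[CH:9]C1CC1` the group on C9 is cyclopropyl, and in `[CH2:7]=[CH:9]OC(=O)OC` it is methoxycarbonyloxy, attached through an oxygen atom. As drawn, N1-C7 and N3-C9 form and close a ring, N3-N6 drops to a single bond, and C9-C7 drops to a single bond. The one change between the reactions therefore sits directly on an atom that gains a bond.

The forecaster reasoned that the trifluoroacetyl group made the dipole the electron-poor partner. The barrier should then depend on how well the alkene could donate, and positive character should gather at C9. The forecaster judged that the lone pair on the oxygen at C9 would feed that charge better than the bent ring bonds of the cyclopropyl group. The forecaster expected the methoxycarbonyloxy member to have the lower barrier, and it guessed a definite gap between the two members.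

Unless something else is named, an energy here is an electronic energy at ωB97M-V/def2-TZVP on geometries from B3LYP-D3(BJ)/def2-SVP in the gas phase, and a barrier is counted from the separated molecules. Each member's transition state is the endo one; the exo paths are not compared here. The blind forecast that the methoxycarbonyloxy member would have the lower barrier does not hold: the barrier in electronic energy above the separated molecules at ωB97M-V/def2-TZVP//B3LYP-D3(BJ)/def2-SVP in the gas phase for the methoxycarbonyloxy member, 16.9 kcal/mol, is higher than that for the cyclopropyl member, 13.0 kcal/mol. As for the margin, the blind forecast of 3.0 kcal/mol for the gap by which the methoxycarbonyloxy member would lie below the other, both barriers taken in electronic energy above the separated molecules at ωB97M-V/def2-TZVP//B3LYP-D3(BJ)/def2-SVP in the gas phase, came out 6.9 kcal/mol too large. From one member to the other, the barrier in electronic energy above the separated molecules at ωB97M-V/def2-TZVP//B3LYP-D3(BJ)/def2-SVP in the gas phase of the methoxycarbonyloxy member lies 3.9 kcal/mol above that of the cyclopropyl member.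

What do the forming bonds look like at the transition state? The group stands on C9, and the bond to ask about next is N3-C9, with N1-C7 at the methylene end beside it. N3-C9 at the transition state of the cyclopropyl member, 2.13 Å, is longer than N1-C7, 2.07 Å. N1-C7 at the transition state of the methoxycarbonyloxy member, 2.04 Å, is shorter than N3-C9, 2.10 Å.

How far has each bond come? By bond order is meant the Wiberg bond order in the IAO basis, at B3LYP-D3(BJ)/def2-SVP. At the transition state of the cyclopropyl member, N3-C9 and N1-C7 are about equally far along, and N1-C7 and N3-C9 are about equally far along at the transition state of the methoxycarbonyloxy member. Across the pair, the two members are about the same in the N1-C7 distance, the share of its change in bond order that N3-C9 has made and the share of its change in bond order that N1-C7 has made, all at the transition state. On the position along the path, the transition state is central in both members.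

Where does the step end? The reaction energy in electronic energy between the separate, relaxed molecules of the two sides at ωB97M-V/def2-TZVP//B3LYP-D3(BJ)/def2-SVP in the gas phase for the cyclopropyl member, -44.4 kcal/mol, is higher than that for the methoxycarbonyloxy member, -53.5 kcal/mol. One further pair of barriers remains: the barrier in electronic energy above the separated molecules at B3LYP-D3(BJ)/def2-SVP in the gas phase for the methoxycarbonyloxy member, 5.9 kcal/mol, is higher than that for the cyclopropyl member, 4.1 kcal/mol.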